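"How high is the barrier of this step, and what exactly does that number mean?" Good question, so let us take it slowly.

Begin with the structures as drawn: `C/[C:4]([CH:8]=[CH2:5])=[CH:1]\COC/[CH:7]=[CH:9]/Cl>>C[C:4]1=[CH:8][CH2:5][C@H:9](Cl)[C@H:7]2COC[C@H:1]12`. C9 carries the chlorine. C4 carries a methyl group and stands next to C1. C1 and C7 each hold one end of a chain of two methylene groups around an ether oxygen. The step drawn here, read from left to right, is an intramolecular Diels-Alder reaction. The new bonds are C5-C9 and C1-C7, and C8-C4 rises to a double bond, while C1-C4, C5-C8 and C7-C9 drop to single bonds. The drawn product has a six-membered carbon ring fused to a five-membered ring that holds the oxygen.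

The forecaster thought that the methyl group on C4 was a weak donor and that the chlorine on C9 was a feeble activator. It reasoned that the short chain would hold the partners close and would do little for the electronic barrier. The forecaster expected a barrier somewhat above that of a simple activated intermolecular case. It reasoned that two sigma bonds in place of two pi bonds should make the step strongly downhill. The forecaster expected the new fused framework and the lost conjugation of the diene to temper that a little.

For the energies that come now, the level is ωB97M-V/def2-TZVP//B3LYP-D3(BJ)/def2-SVP in the gas phase, the energies are given in electronic energy and a barrier is counted from the reactant at its lowest located minimum, unless something else is named. The calculation gives a 30.2 kcal/mol barrier at ωB97M-V/def2-TZVP//B3LYP-D3(BJ)/def2-SVP in the gas phase, in electronic energy, above the reactant at its lowest located minimum. The blind forecast of 27.0 kcal/mol for the barrier in electronic energy above the reactant at its lowest located minimum at ωB97M-V/def2-TZVP//B3LYP-D3(BJ)/def2-SVP in the gas phase turned out 3.2 kcal/mol too low.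

Next comes the starting point of the count. The same saddle point can be counted from a second place. That start yields a 27.4 kcal/mol barrier at ωB97M-V/def2-TZVP//B3LYP-D3(BJ)/def2-SVP in the gas phase, in electronic energy, above the minimum at the reactant end of the path.

Then there is the level of theory. Keeping the structures of the saddle point and of the minima on both sides as B3LYP-D3(BJ)/def2-SVP gave them, the barrier in electronic energy above the reactant at its lowest located minimum in the gas phase is 25.7 kcal/mol at B3LYP-D3(BJ)/def2-SVP, 28.2 kcal/mol at M06-2X/6-31G(d), 29.3 kcal/mol at ωB97X-D/def2-SVP and 30.2 kcal/mol at ωB97M-V/def2-TZVP. Two of those numbers can also be read as shifts from the level that supplied the geometries. In electronic energy in the gas phase, the change from B3LYP-D3(BJ)/def2-SVP to M06-2X/6-31G(d)//B3LYP-D3(BJ)/def2-SVP raises the barrier, counted from the reactant at its lowest located minimum, by 2.5 kcal/mol. In electronic energy in the gas phase, the change from B3LYP-D3(BJ)/def2-SVP to ωB97X-D/def2-SVP//B3LYP-D3(BJ)/def2-SVP raises the barrier, counted from the reactant at its lowest located minimum, by 3.6 kcal/mol.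

Last, consider where the step leads. The path has a reaction energy of -42.2 kcal/mol at ωB97M-V/def2-TZVP//B3LYP-D3(BJ)/def2-SVP in the gas phase, in electronic energy, between the minima at the two ends of the path. It also has a reaction energy of -39.5 kcal/mol at B3LYP-D3(BJ)/def2-SVP in the gas phase, in electronic energy, between the minima at the two ends of the path. The step has a reaction energy of -39.4 kcal/mol at ωB97M-V/def2-TZVP//B3LYP-D3(BJ)/def2-SVP in the gas phase, in electronic energy, between the reactant and the product, each at its lowest located minimum. The blind forecast of -37.0 kcal/mol for the reaction energy in electronic energy between the reactant and the product, each at its lowest located minimum at ωB97M-V/def2-TZVP//B3LYP-D3(BJ)/def2-SVP in the gas phase turned out 2.4 kcal/mol too high.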